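The groups on the reacting atoms can be read straight off the drawing: `C[C:5](=O)[O:7]/[CH:2]=[N:8]/CC#N>>C[C:5](=O)[N:8](CC#N)[CH:2]=[O:7]`. The step drawn here, read from left to right, is a Mumm rearrangement.

On the left stands one open-chain molecule. An acetyl group sits on O7, with C5 as its carbonyl carbon, and a cyanomethyl group sits on N8. C2 carries one hydrogen and stands between O7 and N8, so C5 and N8 are three bonds apart along the chain C5, O7, C2, N8. On the right stands again one open-chain molecule, an imide: N8 holds the acetyl group and a formyl group as well as the cyanomethyl group, with C2 as the formyl carbon and O7 as its oxygen. On the product side N8-C5 forms, and O7-C5 breaks. C2-O7 rises to a double bond, and C2-N8, drawn double on the left, drops to a single bond.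

Everything here is at B3LYP-D3(BJ)/def2-SVP in the gas phase, the geometries and harmonic frequencies too; in this class one molecule becomes another; both reaction energies are differences between the reactant and the product, each at its lowest located minimum, product side less reactant side; 298.15 K, every species an ideal gas at 1 atm. The correction of this step is +1.3 kcal/mol: its reaction energy is -18.0 kcal/mol in electronic energy and -16.7 kcal/mol in free energy. +0.7 kcal/mol is the entropy term by itself: with the count of molecules unchanged, translation carries over and rotation nearly so; zero-point energy and thermal enthalpy make up the other +0.6 kcal/mol of the correction. For the 14,077 computed steps of whatever class in which one molecule becomes another, the largest with 26 non-hydrogen atoms, around a median of 0.0 kcal/mol, four in five of the corrections lie from -1.7 kcal/mol to +2.8 kcal/mol; where no class is known, nothing is added to the electronic reaction energy; keep a margin of 2.8 kcal/mol. Set apart as this class, 147 counted steps show a median correction of +1.7 kcal/mol, with +1.0 kcal/mol to +2.3 kcal/mol for four in five; this step lies inside that range. On a further step of the class the estimate of the reaction energy in free energy is its electronic reaction energy plus 1.7 kcal/mol, give or take 0.7 kcal/mol (how far that range reaches from its median); what the margin covers is the correction's spread, not the error of a reaction energy. Worked on this step, the rule by the count of molecules keeps -18.0 kcal/mol; computed: -16.7 kcal/mol; 1.3 kcal/mol apart, inside the count's margin of 2.8 kcal/mol. The class's rule on this step: -18.0 kcal/mol plus 1.7 kcal/mol gives -16.3 kcal/mol, 0.4 kcal/mol from the computed -16.7 kcal/mol, inside the class's margin of 0.7 kcal/mol; here the class's rule comes nearer.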